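Start with what the reacting atoms carry as drawn: `CC(C)(C)[C:8]1=[C:9](Cl)[CH2:3][S:6](=O)(=O)[CH2:4]1>>CC(C)(C)[C:8]([C:9](Cl)=[CH2:3])=[CH2:4].O=[S:6]=O`.

The step drawn here, read from left to right, is a cheletropic loss of sulfur dioxide from a 3-sulfolene to a diene.

What do you see on the left? You see a five-membered ring made of C8, C9, C3, S6 and C4, with one double bond in it, the one between C8 and C9. Which groups stand on those two carbons? C8 carries a tert-butyl group and C9 carries a chlorine atom, and neither of them has a hydrogen. The other two ring carbons, C3 and C4, are methylene groups, each with two hydrogens, and each is bonded to S6. S6 itself stands between those two methylene groups and carries two oxygen atoms, both doubly bonded to it.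

Are the two sides of the ring alike? No. Walk from S6 through C3 and you reach C9, the carbon with the chlorine atom. Walk from S6 through C4 and you reach C8, the carbon with the tert-butyl group. Keep that in mind when you read the labels: C3 has the chlorine-bearing carbon as its neighbour, and C4 has the tert-butyl-bearing carbon.

Now, what has to change? Two bonds break, C3-S6 and C4-S6, and both of them are bonds to the same sulfur atom. S6 leaves with its two oxygen atoms as sulfur dioxide, `O=S=O`. What stays behind is an open chain of four carbons, C3, C9, C8 and C4, in that order. How do you write its bonds? C3-C9 rises to a double bond. C8-C4 rises to a double bond as well. C9-C8 drops to a single bond.

The other product is the diene `[CH2:3]=[C:9](Cl)[C:8](=[CH2:4])C(C)(C)C`. Where have the groups ended up? The chlorine atom is still on C9 and the tert-butyl group is still on C8, and these two are now the inner carbons of the diene. C3 and C4 are its two methylene ends. No hydrogen changes its place anywhere in this step. Count the molecules and you have one ring on the left and two molecules on the right.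

At B3LYP-D3(BJ)/def2-SVP in the gas phase: electronic energies, counted from the minimum at the reactant end of the path; a bond's progress is the share made of its change in Wiberg bond order between the path's two ends.

This step's barrier is 21.9 kcal/mol and its reaction energy +0.6 kcal/mol.

At the saddle point C3-S6 measures 2.22 Å (bond order 0.39) and C4-S6 measures 2.42 Å (bond order 0.29).

At the saddle point the two breaking bonds have come 56% of their way on the mean; its class, 408 steps computed alike, has a median of 54%, with eight of ten from 50% to 58%: this step lies inside that span.

Halved at the median of their reaction energies, +1.1 kcal/mol, these steps show a median of 54% at the saddle points of the half with the lower reaction energies and of 55% in the other half: within a point of each other: in this class the two halves do not part; this step is of the half with the lower reaction energies.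

Taken class by class, 87 classes computed alike: the classes' saddle points lie at a median of 27% in the third with the most downhill median reaction energies (-107.9 kcal/mol to -31.5 kcal/mol), 39% in the middle third, 51% in the third at the uphill end (-9.5 kcal/mol to +39.7 kcal/mol); this step's class, at +1.1 kcal/mol, belongs to the last third; for related steps textbooks know this direction, the more downhill the earlier the saddle point, as the Hammond postulate.

Eight of ten or more of the steps of this step's class keep within 4 points of its median; allow for as much on a next step of the class. Oxidised sulfur needs a larger basis than def2-SVP. On the same geometries the more reliable ωB97M-V/def2-TZVP gives this step a barrier of 36.9 kcal/mol and a reaction energy of +13.9 kcal/mol. At ωB97M-V/def2-TZVP the median reaction energy for this step's class would be about +14 kcal/mol in place of +1.1 kcal/mol.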